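Question: how does formaldehyde `[CH2:9]=[O:7]` add to the allene `C=[C:3]=[CH:4][CH:2](C)N` to give `C=C(/C=C(/C)N)CO`, where along the path does the transition state lie, and how high is the climb?

Start with the structures as drawn. In the allene partner, C3 is the middle carbon of the cumulated unit: on one side it is doubly bonded to an unsubstituted methylene end, on the other to C4. C4 is singly bonded to C2, and C2 carries a methyl group, an amino group and the hydrogen H2. The other partner is the carbonyl compound with C9 doubly bonded to O7 and only hydrogens on C9. In the product C9 is attached to C3 and O7 carries the former H2, so C9-C3 forms, O7-H2 forms and C2-H2 breaks. C3-C4 drops to a single bond, C2-C4 rises to a double bond, and C9-O7 drops to a single bond. The reacting atoms C9, O7, H2, C2, C4 and C3 form a ring of six atoms at the transition state.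

What would one expect from these structures alone? The forecaster reasoned that the nitrogen lone pair on the amino group weakens the bond from C2 to H2, and it reasoned that the methyl group adds some further donation. The forecaster thought that C3 is a nucleophilic site that pairs with an electrophilic C9, and it thought that nothing gets in the way of the new bond. The barrier was expected to come out below that of a plain alkene with an aldehyde. The forecaster argued that the carbon-carbon bond should change before the hydrogen reaches O7. The forecaster judged the product to be the more stable side, and it concluded that the transition state should be central. A single transition state with no intermediate was expected, so the path should run in one stage.

Now the calculation, with two conventions set down beforehand: unless something else is named, an energy here is an electronic energy at B3LYP-D3(BJ)/def2-SVP in the gas phase, and a barrier is counted from the complex of the two partners. Also, bond orders are Wiberg bond orders in the IAO basis.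

On the reactant side of the path, look at the distance between C9 and C3 and at where H2 stands between C2 and O7: at 26% of the stretch of the path in which the bonds change the electronic energy at B3LYP-D3(BJ)/def2-SVP in the gas phase is 13.3 kcal/mol above the complex of the two partners, with C9-C3 at 2.43 Å (bond order 0.11), O7-H2 at 1.71 Å (0.08), C2-H2 at 1.12 Å (0.80).

Next, where is the top? In the calculation the transition state comes at 54% of the stretch of the path in which the bonds change. There the profile reaches a barrier in electronic energy above the complex of the two partners at B3LYP-D3(BJ)/def2-SVP in the gas phase that comes to 22.2 kcal/mol. Single-point energies on the same geometries give a barrier in electronic energy above the complex of the two partners at ωB97M-V/def2-TZVP//B3LYP-D3(BJ)/def2-SVP in the gas phase that comes to 28.2 kcal/mol. On the height of the climb, the blind forecast of 22.0 kcal/mol for the barrier in electronic energy above the complex of the two partners at B3LYP-D3(BJ)/def2-SVP in the gas phase was 0.2 kcal/mol too low, which counts as a hit. As to the position of the top, the blind forecast that the transition state would be central does not hold: judged by how far the bond changes have come, the transition state is early.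

Beyond the top, look again at H2 and its two neighbours, and at C9-C3: at 73% of the stretch of the path in which the bonds change the electronic energy at B3LYP-D3(BJ)/def2-SVP in the gas phase is 1.5 kcal/mol above the complex of the two partners, with C9-C3 at 1.94 Å (bond order 0.77), O7-H2 at 0.99 Å (0.74), C2-H2 at 1.70 Å (0.11).

Do the bonds change one by one? C9-C3 is half changed at 59% of the stretch of the path in which the bonds change, and O7-H2 is half changed at 59% of that stretch. Concerning the sequence, the blind forecast that C9-C3 would change before O7-H2 along the path stays open: the calculation does not settle it. The forecast that the path would run in one stage holds: the path has a single stage.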